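Before any calculation, the forecaster had the reaction as drawn, with its changing bonds, its level and its medium. No number from the calculation was open to it. The step as drawn runs `[N-:6]=[N+:9]=[O:5].COc1ccc(C[C:4]#[CH:2])cc1>>COc1ccc(C[c:4]2[n:6][n:9][o:5][cH:2]2)cc1`. As drawn, from left to right, this step is a 1,3-dipolar cycloaddition of nitrous oxide to an alkyne. Partner A is `[N-:6]=[N+:9]=[O:5]`, which bears O5, N6 and N9, and partner B is `[CH:2]#[C:4]Cc1ccc(OC)cc1`, which bears C2 and C4. In partner A, N9 stands between N6 and O5. Partner B ends in a carbon-carbon triple bond: C2 bears the hydrogen, and C4 bears the methylene group linked to the para-methoxyphenyl ring. Two bonds form, O5-C2 and N6-C4. The product carries a five-membered ring of two carbons, two nitrogens and one oxygen.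

The forecaster reasoned that partner A would be a sluggish reaction partner. It expected partner A to bend considerably on the way to the saddle point, and it reasoned that this distortion would be costly. Partner B should also have to bend its two substituents away from the linear arrangement. The forecaster concluded that these costs would set the height of the barrier above the complex of the two partners.

For the forming bonds, the forecaster reasoned that the nitrogen end of partner A would be the better donor, a premise that is probably mistaken, as the nucleophilic end of nitrous oxide is usually taken to be the oxygen. It expected N6-C4 to be the more advanced of the two. On the same premise, the forecaster thought that the oxygen end would be the poorer partner, so that O5-C2 should stay noticeably longer. The forecaster pictured both bonds still distant from their final lengths and partner A already strongly bent. It concluded that the transition state would be central.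

Turning to the calculation, energies are given in electronic energy at ωB97X-D/def2-TZVP//B3LYP-D3(BJ)/def2-SVP in the gas phase, unless something else is named, and a barrier is counted from the complex of the two partners. For the climb itself, the barrier in electronic energy above the complex of the two partners in the gas phase, always with the saddle point and the minima on both sides as optimised at B3LYP-D3(BJ)/def2-SVP, comes to 27.4 kcal/mol at B3LYP-D3(BJ)/def2-SVP, 30.7 kcal/mol at M06-2X/6-31G(d), 31.6 kcal/mol at ωB97M-V/def2-TZVP, 31.4 kcal/mol at ωB97X-D/def2-SVP and 33.8 kcal/mol at ωB97X-D/def2-TZVP. The blind forecast of 32.0 kcal/mol for the barrier in electronic energy above the complex of the two partners at ωB97X-D/def2-TZVP//B3LYP-D3(BJ)/def2-SVP in the gas phase came out 1.8 kcal/mol too low, which counts as a hit. The saddle point has a single imaginary frequency of 499i cm-1, and along the path the bonds change in one stage.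

How is the cost of the climb divided between the partners? The electronic distortion energy of partner A at B3LYP-D3(BJ)/def2-SVP in the gas phase, 30.5 kcal/mol, is larger than that of partner B, 9.6 kcal/mol. Against this stands an electronic interaction energy of -17.0 kcal/mol between the two distorted partners at the transition state at B3LYP-D3(BJ)/def2-SVP in the gas phase. The frontier orbitals come next: the gap from the HOMO of partner A to the LUMO of partner B at B3LYP-D3(BJ)/def2-SVP, 9.0 eV, is larger than the gap from the HOMO of partner B to the LUMO of partner A at B3LYP-D3(BJ)/def2-SVP, 5.5 eV. Over the whole path, the step carries a reaction energy of -40.7 kcal/mol in electronic energy between the minima at the two ends of the path at ωB97X-D/def2-TZVP//B3LYP-D3(BJ)/def2-SVP in the gas phase.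

Now the geometry of the saddle point. The optimised structure has an O5-C2 distance of 2.12 Å at the transition state. The forecast of 2.30 Å for O5-C2 came out 0.18 Å too long. At the nitrogen end, the same structure has an N6-C4 distance of 2.05 Å. The forecast of 2.05 Å for N6-C4 came out exactly right, which counts as a hit.

How far have the bonds come at this point? The bond orders are of Wiberg's kind, in the IAO basis and the charges are IAO charges, at B3LYP-D3(BJ)/def2-SVP. The bond order of O5-C2 at the transition state, 0.29, is smaller than that of N6-C4, 0.37. Inside the partners, the structure has a bond order of 1.43 for O5-N9 at the transition state, a bond order of 2.12 for N9-N6 and a bond order of 2.48 for C2-C4. The calculation assigns the saddle point a synchronicity of 0.91 at the transition state. O5-C2 has covered 25% of the way to its product bond order at the transition state, and N6-C4 has covered 30% of the way to its product bond order. On average the two forming bonds stand at 27% of their change in bond order. The blind forecast that the transition state would be central does not hold: this is an early transition state.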